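`C[C:8](C)=[N+:4](C1CC1)[B-:5](F)(F)[CH2:7][CH:3]=[CH2:6]>>C[C:8](C)([CH2:6][CH:3]=[CH2:7])[N:4](C1CC1)[B:5](F)F`

`C[N+:4]([B-:5](F)(F)[CH2:7][CH:3]=[CH2:6])=[C:8](C)C>>C[N:4]([B:5](F)F)[C:8](C)(C)[CH2:6][CH:3]=[CH2:7]`

Each of the two reactions drawn here, read from left to right, is a transfer of the allyl group from boron to the imine carbon within the adduct of an allylborane with an imine, over a ring of six, giving an aminoborane.

The cyclopropyl member and the methyl member share the same working parts. Boron B5 carries two fluorines and an allyl group, attached through its methylene carbon C7. C3 is the middle carbon of that allyl group, and C6 is its end carbon, double-bonded to C3. B5 is also bonded to N4, and N4 is double-bonded to C8, the imine carbon, which carries two methyl groups. As drawn, N4 has a formal plus charge and B5 a formal minus charge.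

In each reaction, C6-C8 forms and C7-B5 breaks. C6-C3 drops to a single bond, C3-C7 rises to a double bond, and N4-C8 drops to a single bond. The reacting atoms form a ring of six: C8, C6, C3, C7, B5 and N4.

The one group that changes sits on N4: a cyclopropyl group in the cyclopropyl member, a methyl group in the methyl member. N4 stands next to C8, which gains the new bond, and next to B5, which loses one.

In each product, C8 carries its two methyl groups and the allyl group, joined through C6, with C3-C7 as the end double bond. B5 is left with its two fluorines and N4, and the formal charges are gone.

Every barrier below is an electronic energy in the gas phase; the two barriers have the same kind of zero: the reactant at its lowest located minimum; no structure is optimised anew for either level: the geometries are those of B3LYP-D3(BJ)/def2-SVP; a gap is called only where it is larger than 1.0 kcal/mol.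

At B3LYP/def2-SVP, the cyclopropyl member has a barrier of 12.5 kcal/mol and the methyl member one of 14.1 kcal/mol, a gap of 1.6 kcal/mol with the cyclopropyl member as the lower.

The cyclopropyl member's barrier stands at 10.0 kcal/mol and the methyl member's at 11.4 kcal/mol at B3LYP-D3(BJ)/def2-SVP: the cyclopropyl member has the lower barrier, by 1.4 kcal/mol.

Between B3LYP/def2-SVP and B3LYP-D3(BJ)/def2-SVP the two barriers move by -2.5 kcal/mol (the cyclopropyl member) and -2.7 kcal/mol (the methyl member); the methyl member's barrier less the cyclopropyl member's makes a gap of +1.6 kcal/mol before the change and of +1.4 kcal/mol after, a move of 0.2 kcal/mol.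

Among 101 counted pairs that 97 reactions of the class form, by size, the median move is 1.5 kcal/mol for a barrier and 0.3 kcal/mol for a gap, and eight gaps of ten move by 1.1 kcal/mol or less; of the 73 pairs whose gap is called at B3LYP/def2-SVP, the order at B3LYP-D3(BJ)/def2-SVP is the same in 64, the reverse in none and too close to call in 9; this pair is one of those counted.

Should a further pair of this class come up, the estimate of the gap at B3LYP-D3(BJ)/def2-SVP is the gap at B3LYP/def2-SVP, to within 1.1 kcal/mol in eight cases of ten; a single barrier is another matter: its median move, 1.5 kcal/mol, is at least twice the gap's, 0.3 kcal/mol; how true either level is lies outside these numbers.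

For this pair the gap's move is 0.2 kcal/mol: within the 1.1 kcal/mol that covers eight cases of ten; the order of the two holds, with the cyclopropyl member the lower at B3LYP/def2-SVP as at B3LYP-D3(BJ)/def2-SVP.

How often such an estimate holds was counted on some computed cases of the class; for further cases it may hold less often.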